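`C1C[N+:7]([O-:3])=[CH:8]C1.CN(C)[C:4]#[N:9]`

Start with the ring of atoms where the bonds change: O3, N7, C8, N9 and C4, five atoms spread over two molecules in this drawing: `C1C[N+:7]([O-:3])=[CH:8]C1.CN(C)[C:4]#[N:9]>>CN(C)[C:4]1=[N:9][C@@H:8]2CCC[N:7]2[O:3]1`. The step drawn here, read from left to right, is a 1,3-dipolar cycloaddition of a nitrone to a cyano group.

On the left stands the nitrone `[O-:3][N+:7]1=[CH:8]CCC1`, a cyclic molecule with a five-membered ring. N7 carries a formal positive charge and O3 a formal negative charge, and C8 is the ring carbon double-bonded to N7. The partner is `CN(C)[C:4]#[N:9]`, in which C4 and N9 share a triple bond, with the dimethylamino group standing on C4. On the right stands a single molecule, `CN(C)[C:4]1=[N:9][C@@H:8]2CCC[N:7]2[O:3]1`, with two five-membered rings fused at N7 and C8: the ring the nitrone brought and a new one made of the five reacting atoms. C8-N9 forms, joining the nitrone's carbon to the nitrogen of the cyano group. O3-C4 forms, joining the nitrone's oxygen to the cyano carbon. No bond is gone outright in the drawing. C8-N7 drops to a single bond, and N9-C4 drops to a double bond. The two formal charges are gone on the right. C8 carries one hydrogen and is drawn on the product side as a stereocentre with one definite configuration.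

Energies, geometries and harmonic frequencies alike come from B3LYP-D3(BJ)/def2-SVP, gas phase; both reaction energies are differences between the separate, relaxed molecules of the two sides, product side less reactant side; the class is one in which two molecules become one. The electronic reaction energy of this step, -35.4 kcal/mol, becomes -31.7 kcal/mol with zero-point energy: the correction amounts to +3.7 kcal/mol. Every vibration keeps some energy even at absolute zero, its zero-point energy; one molecule made from two has more vibrations than the two had together. Over all 22,029 computed steps in which two molecules become one, whatever their class, none larger than 28 non-hydrogen atoms, around a median of +4.5 kcal/mol, four in five of the corrections lie from +3.4 kcal/mol to +5.6 kcal/mol; a step of an unknown class can go by this: add 4.5 kcal/mol to its electronic reaction energy, give or take 1.1 kcal/mol. That margin comes from the classes counted, most of them cycloadditions, and holds less often outside them. Set apart as this class, 67 counted steps show a median correction of +3.6 kcal/mol, with +3.3 kcal/mol to +3.8 kcal/mol for four in five; this step lies inside that range. The finer rule puts the reaction energy with zero-point energy of a further step of the class at its electronic reaction energy plus 3.6 kcal/mol, margin 0.3 kcal/mol (how far that range reaches from its median); neither margin says how accurate a reaction energy is at this level: each measures the spread of the correction. For this step the coarser estimate is -30.9 kcal/mol, the computed value -31.7 kcal/mol: 0.8 kcal/mol away, inside the coarser rule's margin of 1.1 kcal/mol. The class's rule, worked likewise: -35.4 kcal/mol plus 3.6 kcal/mol gives -31.8 kcal/mol, 0.1 kcal/mol from the computed -31.7 kcal/mol, inside the class's margin of 0.3 kcal/mol; here the class's rule comes nearer.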